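Begin at the reactant end of the path, before any bond has started to change. You have two molecules in front of you, and the step as drawn runs `[cH:2]1[cH:8][n:5][n:3][cH:9][n:10]1.CS[CH:6]=[CH2:4]>>CS[C@@H:6]1[C@@H:8]2[CH:2]=[N:10][C@@H:9]([N:3]=[N:5]2)[CH2:4]1`. The step drawn here, read from left to right, is a Diels-Alder reaction of an azine with an alkene.

What is the azine? It is `[cH:2]1[cH:8][n:5][n:3][cH:9][n:10]1`, a six-membered ring of three carbons and three nitrogens. Walk round it with me: C2, C8, N5, N3, C9, N10, and back to C2. N5 and N3 are neighbours, N10 stands between C9 and C2, and each of the three ring carbons carries one hydrogen. The ring bears no substituent at all.

And the alkene? It is `CS[CH:6]=[CH2:4]`, with its double bond between C6 and C4. C6 carries one hydrogen and a sulfur atom, and that sulfur carries a methyl group. C4 is a plain methylene end.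

Which atoms of the ring take part in the new bonds? Look at C8 and C9, which stand opposite each other across the ring. C8 has C2 and N5 beside it. C9 has N3 and N10 beside it, so it sits between two nitrogens. Two new bonds form. C8-C6 forms, joining that ring carbon to the sulfur-bearing carbon of the alkene. C9-C4 forms, joining the carbon between the two nitrogens to the methylene end.

What happens to the bonds already there? No pair of atoms bonded at the start comes apart. C6-C4 drops to a single bond. In the ring, C8-N5, N3-C9, C2-C8 and C9-N10 each drop to a single bond. N5-N3 rises to a double bond, and C2-N10 rises to a double bond.

Now look at the product end, `CS[C@@H:6]1[C@@H:8]2[CH:2]=[N:10][C@@H:9]([N:3]=[N:5]2)[CH2:4]1`. C8 and C9 are bridgeheads, each with one hydrogen, and three two-atom bridges link them. C2 and N10 form one bridge, joined by a double bond. N5 and N3 form the second, also joined by a double bond. C6 and C4 form the third, joined by a single bond. The sulfur with its methyl group stays on C6, which stands beside the bridgehead C8. C4 is a methylene group beside the bridgehead C9.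

A bond's progress is the share made of its change in Wiberg bond order from end to end of the path; the energies, electronic, in the gas phase, at B3LYP-D3(BJ)/def2-SVP, count from the complex of the two partners. This step's barrier is 24.4 kcal/mol and its reaction energy -5.2 kcal/mol. At the saddle point C8-C6 measures 2.31 Å (bond order 0.31) and C9-C4 measures 1.96 Å (bond order 0.51). On the mean the two forming bonds have come 43% of their way at the saddle point; the 422 steps of its class computed alike show a median of 42%, eight of ten between 39% and 45%: this step lies inside that span. Halved at the median of their reaction energies, -5.7 kcal/mol, these steps show a median of 41% at the saddle points of the more downhill half and of 44% in the other half: in this class the bonds have come less far at the saddle points of the more downhill steps; this step is of the less downhill half. Three classes computed alike, in the order of their median reaction energies, each with that median and with the median of how far the bonds have come at its saddle points: a Diels-Alder reaction with an alkyne as the dienophile, 78 steps: -54.9 kcal/mol, 29%; a 4 pi electrocyclic ring closure of a pentadienyl cation, 185 steps: -20.9 kcal/mol, 29%; this step's class, 422 steps: -5.7 kcal/mol, 42%. On a next step of this step's class allow for 3 points to either side of the class's median: eight of ten or more of its steps lie within that; less far the more downhill that next step is. This step's reaction energy is better taken from ωB97M-V/def2-TZVP, which on the same geometries gives -11.1 kcal/mol. At ωB97M-V/def2-TZVP the median reaction energy for this step's class would be about -12 kcal/mol in place of -5.7 kcal/mol.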